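`CC(C)[C@@H:3]1[C:7](=O)[CH:9]=[C:8]1C(F)(F)F`

You are after the bonds that have to be made and broken: C7-C3, C7-C9, C8-C3 and C9-C8, in the reaction `CC(C)[C@@H:3]1[C:7](=O)[CH:9]=[C:8]1C(F)(F)F>>CC(C)/[CH:3]=[C:8](/C(F)(F)F)[CH:9]=[C:7]=O`. As drawn, from left to right, this step is an electrocyclic ring opening of a cyclobutenone to a vinylketene. What stands on the left? A four-membered ring of C3, C7, C9 and C8. C7 is the carbonyl carbon, with its oxygen outside the ring. C9 carries one hydrogen and is double-bonded to C8. C8 carries the trifluoromethyl group and is singly bonded to C3. C3 is the stereocentre: it carries the isopropyl group and one hydrogen, and it is joined to both C7 and C8.

What has to break? You need one ring bond to go: C7-C3 breaks, and the ring opens. Does a bond form between atoms that were apart? None does, and you can check that by looking at the right-hand side: the three remaining changes all lie in bonds that are already there. C7-C9, single on the left, rises to a double bond. C8-C3, also single on the left, rises to a double bond. C9-C8 drops to a single bond. Do any hydrogens change places? No: each stays on its carbon.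

So what do you have on the right? An open chain with no ring. C7 now bears its oxygen and a double bond to C9, the ketene end of the chain. C9 keeps its hydrogen, C3 bears the isopropyl group, its hydrogen and a double bond to C8, and the stereocentre is gone. C8 bears the trifluoromethyl group, and as drawn that group and the isopropyl group stand on opposite sides of the new C8-C3 double bond.

B3LYP-D3(BJ)/def2-SVP for energies, geometries and harmonic frequencies alike, an ideal gas at 298.15 K and 1 atm; in this class one molecule passes through the saddle point, and barriers count from the minimum at the reactant end of the path. The Gibbs free energy of activation is the electronic barrier plus the changes in zero-point energy and thermal enthalpy, plus the entropy term, which is minus the temperature times the change in entropy. The barrier goes from 28.6 kcal/mol in electronic energy to 26.4 kcal/mol in free energy: by -2.2 kcal/mol. One molecule keeps its translation and nearly all its rotation: the entropy term alone comes to -0.4 kcal/mol. 96 reactions of the class are counted: their median correction is -1.4 kcal/mol, and four of five run from -2.0 kcal/mol to -1.0 kcal/mol; here it lies under that range. For a further reaction of the class: its electronic barrier less 1.4 kcal/mol, margin 0.6 kcal/mol: enough in at least four of five counted reactions. Here: 28.6 kcal/mol less 1.4 kcal/mol leaves 27.2 kcal/mol, against 26.4 kcal/mol computed: 0.8 kcal/mol apart, outside the margin.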